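Which groups sit on and next to the reacting atoms of `CO[C:4]1=[CH:2][C@:5](C)([C:6](C)=O)[CH:1]=[CH:7]1>>CO[C:4]1=[CH:7][CH:1]=[C:5](C)[C@H:2]1[C:6](C)=O`? C5 carries a methyl group and an acetyl group, the latter bound through its carbonyl carbon C6. Its ring neighbours C2 and C1 each carry one hydrogen. C4, next to C2, carries a methoxy group, and C7, next to C1, carries one hydrogen.

As drawn, from left to right, this step is a [1,5]-sigmatropic shift of an acyl group around a cyclopentadiene ring.

What is the reactant, `CO[C:4]1=[CH:2][C@:5](C)([C:6](C)=O)[CH:1]=[CH:7]1`? It has a five-membered ring of carbon atoms, running C4, C2, C5, C1, C7 and back to C4. Two double bonds lie in this ring, C2-C4 and C7-C1. C5 stands between them with four single bonds and no hydrogen, and it is the stereocentre of the molecule as drawn.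

Which bonds are made and broken outright? C6-C5 breaks, and the new bond C6-C2 forms in the same step. The acetyl group passes from C5 to its neighbour C2 in this way. C6 keeps its methyl group and its oxygen.

What becomes of the double bonds of the ring? C2-C4 drops to a single bond, and C7-C1 drops to a single bond. C5-C1 rises to a double bond, and C4-C7 rises to a double bond.

What is new in the product, `CO[C:4]1=[CH:7][CH:1]=[C:5](C)[C@H:2]1[C:6](C)=O`? C2 now bears the acetyl group beside its hydrogen and is the stereocentre as drawn. C5 bears the methyl group alone.

The geometries come from B3LYP-D3(BJ)/def2-SVP; the barriers, electronic energies in the gas phase, count from the reactant at its lowest located minimum. This step's barrier is 21.4 kcal/mol at B3LYP-D3(BJ)/def2-SVP and 22.3 kcal/mol at B3LYP-D3(BJ)/def2-TZVP: it moves by +0.9 kcal/mol. Over 136 steps of the class, computed alike, that change has a median of +0.3 kcal/mol; its middle eight tenths run from -0.4 kcal/mol to +0.8 kcal/mol: this step lies over the upper end of that span. Between B3LYP-D3(BJ)/def2-SVP and B3LYP-D3(BJ)/def2-TZVP the class's median move is small, +0.3 kcal/mol: on a next step of this class computed alike it is the allowance that counts: 0.7 kcal/mol around the barrier at B3LYP-D3(BJ)/def2-SVP with the median added, as in eight of ten or more of these steps. For this step too the sum came within the allowance: 21.7 kcal/mol, 0.6 kcal/mol from its barrier at B3LYP-D3(BJ)/def2-TZVP; the allowance is the longer of the span's two sides, so a step beyond the span's nearer end can still lie within the allowance; with nothing added the two barriers lie 0.9 kcal/mol apart; this step is itself among the 136 steps counted.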